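`FC(F)(F)[C:4]([CH:1]=[CH2:8])=[CH2:9].C[N:6]=[O:7]`

Study note for later. Groups at the reacting atoms, as drawn: C4 carries a trifluoromethyl group, C1 a lone hydrogen, C8 and C9 are the two methylene ends, and N6 carries a methyl group. The step as drawn: `FC(F)(F)[C:4]([CH:1]=[CH2:8])=[CH2:9].C[N:6]=[O:7]>>C[N:6]1[CH2:8][CH:1]=[C:4](C(F)(F)F)[CH2:9][O:7]1`. As drawn, from left to right, this step is a hetero-Diels-Alder reaction of a diene with a heterodienophile. On the left stand two molecules. The diene `[CH2:8]=[CH:1][C:4](=[CH2:9])C(F)(F)F` has its double bonds at C8-C1 and C4-C9, joined through the single bond C1-C4. The partner `C[N:6]=[O:7]` is nitrosomethane, and its double bond is N6-O7. On the right stands one molecule, `C[N:6]1[CH2:8][CH:1]=[C:4](C(F)(F)F)[CH2:9][O:7]1`, a six-membered ring in which nitrogen and oxygen are neighbours. Two bonds are new on this side: C9-O7 at the methylene end attached to C4, and C8-N6 at the methylene end attached to C1. Nothing is cut outright. What is gone is the second link in each of the three drawn double bonds: C8-C1 drops to a single bond, C4-C9 drops to a single bond, and N6-O7 drops to a single bond. C1-C4 rises to a double bond, and that is the one double bond of the ring. Everything here is at B3LYP-D3(BJ)/def2-SVP in the gas phase, the geometries and harmonic frequencies too; in this class two molecules become one; for both reaction energies the reactant side's energy is taken off the product side's: a difference between the separate, relaxed molecules of the two sides. This step has an electronic reaction energy of -39.2 kcal/mol; with zero-point energy it stands at -33.7 kcal/mol: a correction of +5.5 kcal/mol. Every vibration keeps some energy even at absolute zero, its zero-point energy; one molecule made from two has more vibrations than the two had together. Over all 22,029 computed steps in which two molecules become one, whatever their class, none larger than 28 non-hydrogen atoms, the correction has a median of +4.5 kcal/mol, and four in five lie between +3.4 kcal/mol and +5.6 kcal/mol; where no class is known, add 4.5 kcal/mol to the electronic reaction energy and keep a margin of 1.1 kcal/mol. That count is mostly of cycloadditions, though, and a whole class of any kind can lie outside its margin. For the 648 steps counted in this class alone the correction has a median of +5.0 kcal/mol and spans +3.4 kcal/mol to +5.7 kcal/mol in four cases of five; this step's own correction lies inside that range. On a further step of the class the estimate of the reaction energy with zero-point energy is its electronic reaction energy plus 5.0 kcal/mol, give or take 1.6 kcal/mol, as far as that range reaches from the median; what the margin covers is the correction's spread, not the error of a reaction energy. For this step the count of molecules alone leads to -34.7 kcal/mol, the calculation to -33.7 kcal/mol: a gap of 1.0 kcal/mol, inside the count's margin of 1.1 kcal/mol. With the class known, -39.2 kcal/mol plus 5.0 kcal/mol comes to -34.2 kcal/mol, which leaves 0.5 kcal/mol to the computed -33.7 kcal/mol, inside the class's margin of 1.6 kcal/mol; here the class's rule comes nearer.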